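On seeing `c1(CNc2nc(C)n[c:2]([Cl:1])c2C#N)cccnc1.c1ccc[n-:3]1>>c1ncccc1CNc1c(C#N)[c:2](-[n:3]2cccc2)nc(C)n1.[Cl-:1]`, the forecaster thought of C2 as strongly electrophilic. In kind, the step is an attack by an anion on an aromatic carbon that carries a halogen. The substrate carries a six-membered ring with two nitrogen atoms, a methyl group, a cyano group and an amino side chain. Chlorine stands on C2, and the formal negative charge of the pyrrolide stands on N3. Two bonds change: C2-N3 forms and C2-Cl1 breaks.

The forecaster reasoned that the ring nitrogens and the cyano group could all carry the negative charge of the addition. It expected the amino group to offset this activation only slightly. Chloride was thought to be a good leaving group. The forecaster expected one transition state with the carbon-nitrogen bond substantially formed and the carbon-chlorine bond stretched. The forecaster judged the delocalised pyrrolide a weak nucleophile, so the transition state should not be extremely early. N3 should stand close to C2 at that point. The carbon-chlorine bond should lengthen as C2 pyramidalises. In the gas phase the forecaster expected the two partners to bind strongly to each other. It pictured the pyrrolide held at the amino hydrogen or against the polarised ring. The forecaster reasoned that reaching C2 would give up much of this binding, and that this would add to the barrier. It weighed that loss and the delocalised nucleophile against the activated ring to reach its figure for the barrier.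

For the energies that come next, barriers start from the complex of the two partners, in gas-phase electronic energy. The origin of both energies and geometries is OrbMol v2, a neural network potential. The computation gives a barrier that comes to 7.3 kcal/mol. The blind guess of 10.0 kcal/mol for the barrier ended up 2.7 kcal/mol too high. The step as drawn has a reaction energy of -31.2 kcal/mol from one end of the path to the other, the products lying together as one complex. A single conformer and arrangement of the partners was followed, and a lower one is not ruled out.

The geometry and the electrons come next, and GFN2-xTB yielded both the charges and the Wiberg bond orders. Between the two partners, the pyrrolide has given up electron density at the saddle point, and the substrate has taken up electron density at the transition state. On the nitrogen side there is C2-N3 measuring 1.41 Å in the path's last minimum. Next comes C2-N3 with a bond order of 0.28 in the transition structure, beside C2-N3 at 2.19 Å at the saddle point. The guess of 1.96 Å for C2-N3 was 0.23 Å too short. On the chlorine side there is C2-Cl1 measuring 1.74 Å at the path's start. The optimised structure of the saddle point has C2-Cl1 with a bond order of 0.95 at the transition state, beside C2-Cl1 measuring 1.74 Å in the transition state. The guess of 1.93 Å for C2-Cl1 ended up 0.19 Å too long. The potential approximates ωB97M-V/def2-TZVPD. The energy of the saddle point was lowered by three tenths of a kcal/mol, to match DFT on like steps.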